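Question: for the rearrangement `[H]/N=[C:4](/OC[CH:6]=[O:2])[CH3:9]>>[H]/N=[C:4]1/OC[C@@H:6]([CH3:9])[O:2]1`, what did a forecast made from the structures alone say about the barrier, the two forming bonds and the look of the transition state, and what does the calculation give?

The forecaster could see the two drawn structures and the list of bonds that change. It could not see any energy, any length or any bond order. The reactant `[H]/N=[C:4](/OC[CH:6]=[O:2])[CH3:9]` is an open chain in which the methyl carbon C9 is bonded to C4, and an aldehyde group made of C6 and O2 stands at the other end of the chain. In the product `[H]/N=[C:4]1/OC[C@@H:6]([CH3:9])[O:2]1` a ring of five atoms is closed. Between the two drawings C9-C6 forms, C4-O2 forms and C9-C4 breaks, while the drawn double bond C6-O2 drops to a single bond. The four reacting atoms C4, O2, C6 and C9 make a ring of four at the transition state.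

The forecaster reasoned that a methyl group shifted within such a four-centred array should be costly, because a saturated carbon could not keep good overlap with two partners at once. It thought that the nitrogen lone pair and the chain oxygen would stabilise C4 somewhat. The forecaster argued that a methyl group would offer no stabilisation of its own in a bridging position, so it expected a very high barrier. For the geometry, the forecaster reasoned that the oxygen lone pair should add easily to C4, so the new carbon-oxygen bond was expected to be the more advanced of the two forming bonds. The forecaster judged the new carbon-carbon bond to be the difficult one and expected it to be long at the saddle point. It reasoned that the bond changes would run roughly evenly and guessed a central transition state.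

The data set of Grambow, Pattanaik and Green gives the saddle point and the energies at ωB97X-D3/def2-TZVP: electronic energies in the gas phase, each side as the set optimised it. Ours, at B3LYP-D3(BJ)/def2-SVP on the set's geometries, are the bond orders (Wiberg, IAO basis), the IAO charges and any energy named at that level. The set checked that the motion of the imaginary mode fits the bonds that change, and it reports no path followed down from the saddle point.

At the saddle point the calculation gives 1.88 Å for C9-C6 and 2.24 Å for C4-O2 and 2.12 Å for C9-C4 at the transition state. For reference, the calculation gives C9-C4 measuring 1.50 Å in the reactant, and then C9-C6 measuring 1.51 Å in the product and C4-O2 measuring 1.36 Å. The bond orders put these lengths on a common scale: the calculation gives a bond order of 0.54 for C9-C6 at the transition state, a bond order of 0.19 for C4-O2 and a bond order of 0.30 for C9-C4. For the carbonyl bond it gives a bond order of 1.42 for C6-O2. On how far each bond has come: C9-C6 stands at 53% of its change in bond order, and C4-O2 stands at 18% of its change in bond order. The forecaster's guess that C4-O2 would be the more advanced of the two forming bonds does not hold. For the breaking bond, C9-C4 stands at 71% of its change in bond order. On the two bonds at C4: at the transition state, C9-C4 is further along than C4-O2. Over the whole set, on average the three forming and breaking bonds stand at 47% of their change in bond order at the transition state, and the calculation gives a synchronicity of 0.69 at the transition state. The bond changes run less evenly than the forecaster expected. The charges at the carbonyl oxygen are -0.37 e on O2 in the reactant and -0.56 e on O2 at the transition state. The saddle point has a single imaginary frequency of 884i cm-1.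

Now the energies. The calculation gives a barrier of 101.2 kcal/mol above the reactant. For the step as a whole it gives a -9.1 kcal/mol reaction energy. For the back reaction it gives a reverse barrier above the product that comes to 110.3 kcal/mol.

The verdicts come item by item. On the new carbon-carbon bond: the blind forecast of 2.10 Å for C9-C6 at the transition state came out 0.22 Å too long. On the new carbon-oxygen bond: the forecast of 1.90 Å for C4-O2 came out 0.34 Å too short. On the look of the saddle point: the blind forecast that the transition state would be central holds: the transition state is central. On the energy: the blind forecast of 55.0 kcal/mol for the barrier came out 46.2 kcal/mol too low.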